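On seeing the structures, the forecaster thought of a ring closure in one motion, in which a four-carbon unit and a two-carbon unit would join at both ends. The drawn reaction is `C/[CH:6]=[CH:3]/[CH:9]=[CH2:8].CO/[CH:2]=[CH:4]/C#N>>CO[C@H:2]1[CH2:8][CH:9]=[CH:3][C@H:6](C)[C@@H:4]1C#N`. Partner A is `[CH2:8]=[CH:9]/[CH:3]=[CH:6]/C`, which bears C3, C6, C8 and C9, and partner B is `CO/[CH:2]=[CH:4]/C#N`, which bears C2 and C4. Two bonds form, C8-C2 and C6-C4. In the drawn product C9-C3 rises to a double bond. C8-C9, C3-C6 and C2-C4 each drop to a single bond. The product is a ring of six carbon atoms that carries a methoxy group on C2, a cyano group on C4 and a methyl group on C6.

The forecaster reasoned that the cyano group would draw electron density from C4 and that the methoxy group would push density into C2. The alkene of partner B was therefore expected to be strongly polarised, but the forecaster mistook C4 for the poor end and C2 for the rich end, when by conjugation both groups make C2 poor and C4 rich. The forecaster argued, probably wrongly, that the methyl group would make C6 the richer terminus of partner A and that C8 would be the poorer one; such a methyl group usually enriches the far terminus, here C8. Pairing rich with poor on these premises, the forecaster concluded that C6-C4 should be the tighter contact at the saddle point and that C8-C2 should be the looser one. For the barrier, the forecaster judged that the cyano group would help the reaction along and that the methoxy group would partly cancel that help. The methyl-bearing terminus was expected to add some further cost. The forecaster pictured the climb of a thermal ring closure with only weak assistance from its substituents. The forecaster inferred from long forming bonds and a large expected release of heat that the saddle point would come early on the path.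

Now the geometry of the endo saddle point, in which the reacting atoms form a ring of six atoms. The optimised structure has C8-C2 at 2.12 Å at the transition state. On this contact, the forecast of 2.55 Å for C8-C2 was 0.43 Å too long. The other new bond is found with C6-C4 at 2.30 Å. The forecast of 2.15 Å for C6-C4 was 0.15 Å too short, which counts as a hit. But the guess that C6-C4 would be the tighter contact did not hold, as C8-C2 is shorter. The vibration that carries the system over the saddle point appears as a single imaginary frequency of 542i cm-1.

The height of the saddle point needs a convention, stated once: energies are given in enthalpy at ωB97M-V/def2-TZVP//B3LYP-D3(BJ)/def2-SVP in the gas phase, unless something else is named, and a barrier is counted from the separated molecules. The calculation gives a barrier of 26.9 kcal/mol in enthalpy above the separated molecules at ωB97M-V/def2-TZVP//B3LYP-D3(BJ)/def2-SVP in the gas phase. As to that height, the blind forecast of 20.5 kcal/mol for the barrier in enthalpy above the separated molecules at ωB97M-V/def2-TZVP//B3LYP-D3(BJ)/def2-SVP in the gas phase was 6.4 kcal/mol too low. The other side of the profile is marked by a reaction energy of -36.3 kcal/mol in enthalpy between the separate, relaxed molecules of the two sides at ωB97M-V/def2-TZVP//B3LYP-D3(BJ)/def2-SVP in the gas phase.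

How far has the bonding changed at the saddle point? A definition comes before the answer: by bond order is meant the Wiberg bond order in the IAO basis, by charge the IAO charge, at B3LYP-D3(BJ)/def2-SVP. Among the new bonds, C8-C2 stands at 44% of its change in bond order at the transition state, and C6-C4 stands at 34% of its change in bond order. On average the two forming bonds stand at 39% of their change in bond order. The bonds of the old framework show a bond order of 1.45 for C8-C9, a bond order of 1.45 for C3-C6 and a bond order of 1.33 for C2-C4. The middle bond of partner A shows a bond order of 1.42 for C9-C3. Concerning the place of the saddle point along the path, the blind forecast that the transition state would be early holds: the saddle point is early.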